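`C[N:4]=[N+:5]=[N-:9].C1CC[C:6](=[CH2:3])C1>>C[N:4]1[N:5]=[N:9][CH2:3][C:6]12CCCC2`

`C=C[N:4]=[N+:5]=[N-:9].C1CC[C:6](=[CH2:3])C1>>C=C[N:4]1[N:5]=[N:9][CH2:3][C:6]12CCCC2`

The two reactions shown share their class: either one, taken from left to right as drawn, is a 1,3-dipolar cycloaddition of an azide to an alkene.

Same in the methyl member (drawn first) and the vinyl member (drawn second): the alkene on the left-hand side is methylenecyclopentane, with the ring carbon C6 double-bonded to the methylene end C3. Beside it stands the azide, a chain N4, N5, N9, drawn with a formal plus charge on N5 and a formal minus charge on N9. The right-hand side is a single molecule each time, and those two formal charges are gone. Two bonds form, N4-C6 and N9-C3, and they close a new five-membered ring of N4, N5, N9, C3 and C6. C6 is a spiro centre there, a member of both that ring and the carbocycle. No bond breaks outright. Note for later: N4-N5 drops to a single bond, and C6-C3 drops to a single bond. The one group that changes is the one on N4: methyl in the methyl member, vinyl in the vinyl member. On each side it sits directly on N4, an atom whose bonds change. On the left, N4 is the azide end, bonded to N5 and the group; on the right, it is a ring nitrogen, bonded to N5, C6 and the group.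

Reactants and products keep their gas-phase structures, and the solvent model is applied to these in a single-point calculation; a difference of 1.0 kcal/mol or less is too close to call; above that, the lower reaction energy is the more negative or less positive one; what is compared throughout is the electronic reaction energy at B3LYP-D3(BJ)/def2-SVP; both reaction energies are defined alike: the difference between the separate, relaxed molecules of the two sides, with the left-hand side subtracted.

The methyl member's reaction energy in the gas phase amounts to -27.8 kcal/mol, the vinyl member's to -29.5 kcal/mol: a difference of 1.7 kcal/mol, and the vinyl member lies lower.

In a conductor-like polarizable continuum model of acetonitrile the methyl member shows a reaction energy of -29.9 kcal/mol, the vinyl member one of -31.7 kcal/mol; the difference comes to 1.8 kcal/mol, and the lower value belongs to the vinyl member.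

The difference, the vinyl member's reaction energy less the methyl member's, is itself a reaction energy: that of a formal exchange, the vinyl member's reaction run forwards and the methyl member's run backwards.

Putting the conductor-like model of acetonitrile in place of the gas phase shifts the methyl member's reaction energy by -2.1 kcal/mol and the vinyl member's by -2.2 kcal/mol; the difference was -1.7 kcal/mol and becomes -1.8 kcal/mol: a change of 0.1 kcal/mol.

For this class the count runs over 837 pairs, which draw on 758 reactions: the median sizes are 1.0 kcal/mol for the shift of a reaction energy and 0.5 kcal/mol for the change of a difference; in eight pairs out of ten the change stays at 1.3 kcal/mol or less; 574 pairs can be ranked in the gas phase, and in the conductor-like model of acetonitrile the ranking is unchanged in 505, reversed in 8 and lost, as too close, in 61; this pair was itself counted for the class.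

If a further pair from the class is to be judged, the difference in the conductor-like model of acetonitrile can be put equal to the one in the gas phase, a rule that is off by 1.3 kcal/mol or less eight times out of ten; in 505 of the 574 ranked pairs the lower member stays the same; for a single reaction energy the median shift is 1.0 kcal/mol: at least twice a difference's 0.5 kcal/mol; what is measured is the change of medium, not the error of the continuum model.

The rule, applied to this pair, misses by 0.1 kcal/mol, within the 1.3 kcal/mol allowed; and the vinyl member keeps the lower reaction energy from the gas phase to the conductor-like model of acetonitrile.

How often such an estimate holds was counted on some computed cases of the class; for further cases it may hold less often.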